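Student: One saddle point, and my notes give several numbers for it, so which one is "the barrier"?

Tutor: Start with the drawing, `C[C@@:2]1(c2ccccc2Cl)[CH2:8][CH:3]=[N:4]1>>C/[C:2](c1ccccc1Cl)=[N:4]/[CH:3]=[CH2:8]`. C2 carries a methyl group and a phenyl ring with chlorine on the carbon next to the attachment, and it is bonded to N4 and to the methylene carbon C8. C3 bears one hydrogen and a double bond to N4. The reactant holds a four-membered ring. Going to the right, C8-C2 breaks, N4-C2 rises to a double bond, C8-C3 rises to a double bond, and C3-N4 drops to a single bond. As drawn, from left to right, this step is a four-electron ring opening of a 1-azetine.

So what is open? How high is the pass between these two structures? How far does that figure move from one kind of energy to the next? And where does the step end, measured against its start?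

We need a reference point for all of this, and here it is: energies are given in electronic energy at ωB97M-V/def2-TZVP//B3LYP-D3(BJ)/def2-SVP in the gas phase and a barrier is counted from the reactant at its lowest located minimum, unless something else is named. Bare electronic energy is the natural place to begin, and the opening has a barrier of 37.9 kcal/mol at ωB97M-V/def2-TZVP//B3LYP-D3(BJ)/def2-SVP in the gas phase, in electronic energy, above the reactant at its lowest located minimum.

Zero-point energy is the next kind, and with it the step shows a barrier of 35.8 kcal/mol at ωB97M-V/def2-TZVP//B3LYP-D3(BJ)/def2-SVP in the gas phase, in electronic energy with zero-point energy, above the reactant at its lowest located minimum. Seen as a shift, going from electronic energy to electronic energy with zero-point energy at B3LYP-D3(BJ)/def2-SVP in the gas phase lowers the barrier, counted from the reactant at its lowest located minimum, by 2.1 kcal/mol.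

Enthalpy comes next, with a barrier of 36.0 kcal/mol at ωB97M-V/def2-TZVP//B3LYP-D3(BJ)/def2-SVP in the gas phase, in enthalpy, above the reactant at its lowest located minimum. Then comes free energy, where the calculation finds a barrier of 35.4 kcal/mol at ωB97M-V/def2-TZVP//B3LYP-D3(BJ)/def2-SVP in the gas phase, in free energy (harmonic, 1 atm), above the reactant at its lowest located minimum.

The soft vibrations need a word here. The treatment of low modes after Grimme places each vibration's entropy between that of a harmonic oscillator and that of a free rotor, the softer the vibration, the closer to the rotor, while zero-point energy and enthalpy stay harmonic. With that treatment the step has a barrier of 35.5 kcal/mol at ωB97M-V/def2-TZVP//B3LYP-D3(BJ)/def2-SVP in the gas phase, in free energy (low modes after Grimme, 1 atm), above the reactant at its lowest located minimum.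

The standard state is the final choice on our list. Taken with harmonic vibrations, it brings a barrier of 35.4 kcal/mol at ωB97M-V/def2-TZVP//B3LYP-D3(BJ)/def2-SVP in the gas phase, in free energy (harmonic, 1 M), above the reactant at its lowest located minimum. Taken with low modes after Grimme, it brings a barrier of 35.5 kcal/mol at ωB97M-V/def2-TZVP//B3LYP-D3(BJ)/def2-SVP in the gas phase, in free energy (low modes after Grimme, 1 M), above the reactant at its lowest located minimum.

Now to where the step leads, the open-chain product on the right of the drawing.

The step has a -2.6 kcal/mol reaction energy at ωB97M-V/def2-TZVP//B3LYP-D3(BJ)/def2-SVP in the gas phase, in electronic energy, between the minima at the two ends of the path.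

The same two ends show a -7.2 kcal/mol reaction energy at B3LYP-D3(BJ)/def2-SVP in the gas phase, in electronic energy, between the minima at the two ends of the path.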